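What can be read off the drawing before anything is computed? The reaction is `c1ccc([N+:5](=[CH2:4])[O-:7])cc1.FC(F)[C:3]#[CH:2]>>FC(F)[C:3]1=[CH:2][CH2:4][N:5](c2ccccc2)[O:7]1`. The nitrone `[CH2:4]=[N+:5]([O-:7])c1ccccc1` meets the alkyne `[CH:2]#[C:3]C(F)F`: C4-C2 forms, O7-C3 forms, and a ring of five atoms closes. The difluoromethyl group sits on C3. Phenyl sits on N5, the atom between C4 and O7, and the other member, `[CH2:4]=[N+:5]([O-:7])CC`, has ethyl there. N5 takes no new bond, so the change stands on an atom next to both atoms that do.

What should a change at N5 do, judged from the structures alone? The forecaster reasoned that the difluoromethyl group would make the alkyne moderately electron-poor. It reasoned that the nitrone would then donate from its filled frontier orbital into the empty orbital of the alkyne. Ethyl on nitrogen should raise that filled orbital somewhat and leave the dipole unconjugated. Phenyl should conjugate with the carbon-nitrogen double bond and lower that orbital. The ring should also stabilise the starting nitrone, and that stabilisation should be partly given up on the way to the transition state. The forecaster concluded that the ethyl member would have the lower barrier by a clear margin.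

Read every energy as electronic energy at ωB97M-V/def2-TZVP on geometries from B3LYP-D3(BJ)/def2-SVP in the gas phase unless the sentence names something else, and every barrier as measured from the complex of the two partners. Now the two barriers. The blind forecast that the ethyl member would have the lower barrier does not hold: the barrier in electronic energy above the complex of the two partners at ωB97M-V/def2-TZVP//B3LYP-D3(BJ)/def2-SVP in the gas phase for the ethyl member, 15.3 kcal/mol, is higher than that for the phenyl member, 12.3 kcal/mol. And the gap? The blind forecast of 2.5 kcal/mol for the gap by which the ethyl member would lie below the other, both barriers taken in electronic energy above the complex of the two partners at ωB97M-V/def2-TZVP//B3LYP-D3(BJ)/def2-SVP in the gas phase, came out 5.5 kcal/mol too large. What is the difference itself, stated from the phenyl side? The barrier in electronic energy above the complex of the two partners at ωB97M-V/def2-TZVP//B3LYP-D3(BJ)/def2-SVP in the gas phase of the phenyl member lies 3.0 kcal/mol below that of the ethyl member.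

A number for the barrier leaves the saddle point unseen. What has to be known there is how long each forming bond is. Phenyl stands on N5, and N5 is bonded directly to C4. The bond to ask about next is C4-C2. In the calculation, C4-C2 at the transition state of the ethyl member, 2.17 Å, is shorter than that bond at the transition state of the phenyl member, 2.21 Å. O7 is the other neighbour of N5, and the question repeats for O7-C3. O7-C3 at the transition state of the phenyl member, 2.17 Å, is longer than that bond at the transition state of the ethyl member, 2.12 Å.

Lengths alone leave open how far each bond has come on its own path. Bond orders are Wiberg bond orders in the IAO basis, at B3LYP-D3(BJ)/def2-SVP. The two members are about the same in the share of its change in bond order that C4-C2 has made and the share of its change in bond order that O7-C3 has made, all at the transition state. And the place of the saddle point on the path? The transition state is early in both members.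

Where does each path end, once both new bonds stand? The reaction energy in electronic energy between the minima at the two ends of the path at ωB97M-V/def2-TZVP//B3LYP-D3(BJ)/def2-SVP in the gas phase for the ethyl member, -46.9 kcal/mol, is higher than that for the phenyl member, -50.6 kcal/mol.

One sceptical question remains: what do the barriers look like at the level of the geometries? In the calculation, the ethyl member has a barrier of 11.9 kcal/mol in electronic energy above the complex of the two partners at B3LYP-D3(BJ)/def2-SVP in the gas phase for the ethyl member. The phenyl member has a barrier of 9.2 kcal/mol in electronic energy above the complex of the two partners at B3LYP-D3(BJ)/def2-SVP in the gas phase for the phenyl member.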